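What bonds change in the reaction `O=[C:1]=[CH:8]Cl.BrC=[C:5]=[O:7]>>O=[C:1]1[C@@H:8](Cl)/[C:5](=C\Br)[O:7]1`, and how high is its barrier?

Two bonds have to form, C8-C5 and C1-O7. Nothing in the drawing breaks outright: C8-C1 drops to a single bond, and C5-O7 drops to a single bond.

The two partners are ketenes, each a chain of two carbons and one oxygen joined by two double bonds. In `O=[C:1]=[CH:8]Cl` the end carbon C8 bears chlorine and hydrogen, and the central carbon C1 carries the oxygen. In `BrC=[C:5]=[O:7]` the central carbon C5 is joined to O7 and to a carbon that bears bromine and hydrogen. C8-C5 links the chlorine-bearing end of one ketene to the central carbon of the other. C1-O7 links the central carbon of the chlorine-bearing ketene to the oxygen of the bromine-bearing ketene.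

Now walk around the product `O=[C:1]1[C@@H:8](Cl)/[C:5](=C\Br)[O:7]1`: C1 is bonded to C8, C8 to C5, C5 to O7, and O7 back to C1. The product as drawn holds a four-membered ring of three carbons and one oxygen. C1 keeps its own oxygen as a carbonyl group and gains O7, so C1 is the carbon of an ester group inside the ring. C5 keeps its double bond to the bromine-bearing carbon, which stands outside the ring. Each ketene thus spends one of its two double bonds. The hydrogen on C8 stays on C8, and C8, with chlorine, hydrogen, C1 and C5 around it, is a stereocentre as drawn. Bromine stands on a carbon that carries no label, and its bonds to that carbon stay as drawn.

What remains is the height of the saddle point of this step.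

No structure was relaxed in a solvent: each number there rests on single points at the gas-phase geometries and is set against the gas phase; energies are electronic, at B3LYP-D3(BJ)/def2-SVP, the barrier counted from the complex of the two partners; 0.5 kcal/mol or less counts as about the same.

The step carries a barrier of 20.2 kcal/mol in the gas phase.

The conductor-like model lowers the barrier by 1.7 kcal/mol in acetonitrile and lowers it by 0.9 kcal/mol in toluene.

SMD lowers the barrier by 2.2 kcal/mol in acetonitrile and lowers it by 1.2 kcal/mol in toluene.

The conductor-like model and SMD lie within 0.5 kcal/mol of each other in the barrier, for each solvent.

Charges are IAO charges.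

The labelled atoms are C1 and C8, the two carbons of the chlorine-bearing ketene, and C5 and O7, the central carbon and the oxygen of the bromine-bearing ketene; at them C8-C5 and C1-O7 form, C8-C1 drops to a single bond, and C5-O7 drops to a single bond.

Signs aside, the labelled atoms bear about as much charge at the transition state as at the reactant end of the path.

Of every 100 steps computed alike whose labelled atoms bear about as much charge, signs aside, at the transition state, acetonitrile in the conductor-like model lowers the barrier in 51, leaves it about the same in 33 and raises it in 16: this step is one of the 51 with the lower barrier; in SMD acetonitrile lowers this step's barrier.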